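What did the forecaster have in front of it? It could see the structures, the bonds that change, the level, the medium and the question asked, and it could see no number from the calculation. We have the same drawing on the board, so let us read it slowly before anything else. The reaction as drawn is `FC(F)(F)c1ccc([N:4]=[N+:9]=[N-:5])cc1.CO[C:7](C)=[CH2:8]>>CO[C@:7]1(C)[N:5]=[N:9][N:4](c2ccc(C(F)(F)F)cc2)[CH2:8]1`. The step drawn here, read from left to right, is a 1,3-dipolar cycloaddition of an azide to an alkene. Partner A is `[N-:5]=[N+:9]=[N:4]c1ccc(C(F)(F)F)cc1`, which bears N4, N5 and N9, and partner B is `[CH2:8]=[C:7](C)OC`, which bears C7 and C8.

Let us walk along the drawing. In partner A the three nitrogens form a chain: N4 carries the aryl ring, N9 stands in the middle, and N5 is the terminal nitrogen. The aryl ring carries a trifluoromethyl group. The azide as drawn has a formal plus on N9 and a formal minus on N5, and the product has no formal charges. In partner B the double bond joins C8, a methylene end, to C7, which bears a methoxy group and a methyl group. Two bonds form, N4-C8 and N5-C7. C8-C7 drops to a single bond, and so does N4-N9. In the product N4, N9, N5, C7 and C8 make a ring of five atoms, with the aryl ring still on N4 and both small groups still on C7.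

Now we follow the forecaster through those structures. The forecaster reasoned that the methoxy group would donate into the double bond. It reasoned that C8 would then be the nucleophilic end and that C7 would be able to carry positive character. The forecaster judged the pairing of C8 with N4 to be the less natural match of the two polarized partners. It expected a barrier somewhat above that of a well-matched addition for this reason. The forecaster expected N4-C8 to be well advanced at the transition state, because C8 would be the nucleophilic end. The forecaster thought that N5-C7 would lag at C7, the carbon with the methoxy and methyl groups. It concluded that the transition state would be central, with one bond developed and the other still long.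

Let us turn to the calculation. The path has a single stage. We begin at the saddle point, with the bond on the aryl nitrogen. The optimised structure has an N4-C8 distance of 2.14 Å at the transition state. The forecast of 2.05 Å for N4-C8 was 0.09 Å too short, which counts as a hit. Across the forming ring sits the bond at the methoxy-bearing carbon. In the calculation we find an N5-C7 distance of 2.19 Å. The forecast of 2.35 Å for N5-C7 was 0.16 Å too long. Setting the two side by side on the board, N5-C7 at the transition state, 2.19 Å, is longer than N4-C8, 2.14 Å. For scale we look at the finished ring, which has an N4-C8 distance of 1.46 Å at the product end of the path and an N5-C7 distance of 1.50 Å.

Distances are one measure, and we want a second one. Bond orders are Wiberg bond orders in the IAO basis and charges are IAO charges, at B3LYP-D3(BJ)/def2-SVP. How far have the bonds come at the saddle point? The bond order of N4-C8 at the transition state, 0.33, and that of N5-C7, 0.32, are about the same. The bonds that the partners bring along have their values too, and the same structure shows N4-N9 with a bond order of 1.37 at the transition state, C8-C7 with a bond order of 1.46 and N5-N9 with a bond order of 2.08. The two forming bonds have made 34% of their change in bond order on average. The blind forecast that the transition state would be central does not hold: this is an early transition state.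

While we have this scheme on the board, let us write down charges for the two atoms at the methylene end of the forming ring. At N4 we go from N4 with a charge of -0.25 e at the reactant end of the path to N4 with a charge of -0.17 e at the transition state. At C8 we go from C8 with a charge of -0.38 e at the reactant end of the path to C8 with a charge of -0.28 e at the transition state.

Before the energies we turn to the frontier orbitals of the two partners. Partner A has the HOMO of partner A at -6.8 eV at B3LYP-D3(BJ)/def2-SVP and the LUMO of partner A at -1.7 eV at B3LYP-D3(BJ)/def2-SVP. Partner B has the HOMO of partner B at -6.0 eV at B3LYP-D3(BJ)/def2-SVP and the LUMO of partner B at 0.8 eV at B3LYP-D3(BJ)/def2-SVP. Pairing them across, the gap from the HOMO of partner A to the LUMO of partner B at B3LYP-D3(BJ)/def2-SVP, 7.7 eV, is larger than the gap from the HOMO of partner B to the LUMO of partner A at B3LYP-D3(BJ)/def2-SVP, 4.3 eV.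

Now the energies, and we fix the terms for them. The setting, unless another is named: electronic energy, ωB97M-V/def2-TZVP//B3LYP-D3(BJ)/def2-SVP, the gas phase, with a barrier measured from the complex of the two partners. For the step as a whole, we write down a reaction energy of -27.8 kcal/mol in electronic energy between the minima at the two ends of the path at ωB97M-V/def2-TZVP//B3LYP-D3(BJ)/def2-SVP in the gas phase. What remains is the climb to the saddle point. The calculation has a barrier that comes to 27.3 kcal/mol in electronic energy above the complex of the two partners at ωB97M-V/def2-TZVP//B3LYP-D3(BJ)/def2-SVP in the gas phase. The blind forecast of 22.0 kcal/mol for the barrier in electronic energy above the complex of the two partners at ωB97M-V/def2-TZVP//B3LYP-D3(BJ)/def2-SVP in the gas phase was 5.3 kcal/mol too low.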